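A: The bonds to be made and broken in `CC(=O)N[C:4]#[C:1][CH2:6][O:8][CH:9]=[CH2:7]>>CC(=O)N[C:4]([CH2:7][CH:9]=[O:8])=[C:1]=[CH2:6]` are these: C7-C4 forms and O8-C6 breaks.

B: What joins those atoms in the starting structure?

A: Read along the chain of `[CH2:7]=[CH:9][O:8][CH2:6][C:1]#[C:4]NC(C)=O`. C4 and C1 are the two carbons of the triple bond, and C4 carries the nitrogen of the amide group. C1 is bonded to the methylene carbon C6, C6 to the ether oxygen O8, O8 to C9, and C9 to the terminal methylene carbon C7 through a double bond.

B: So C7 ends up bonded to C4, the carbon that carries the nitrogen, and not to C1?

A: Yes. The reacting atoms at the transition state form a ring of six atoms: C4, C1, C6, O8, C9 and C7.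

B: What happens to the multiple bonds along that chain?

A: C9-O8 rises to a double bond, and C7-C9 drops to a single bond. At the other end, C1-C4 drops to a double bond and C6-C1 rises to a double bond.

B: What does the product look like, then?

A: In `[CH2:6]=[C:1]=[C:4]([CH2:7][CH:9]=[O:8])NC(C)=O`, C9 is an aldehyde carbon with O8 as its oxygen, and C7 is a methylene link between C9 and C4. C4, C1 and C6 form a row of two cumulated double bonds that ends in the terminal methylene carbon C6. No bond of the amide group changes as drawn.

B: How high is the barrier for this reorganisation?

A: Energies are electronic, at B3LYP-D3(BJ)/def2-SVP; the barrier is counted from the minimum at the reactant end of the path; each number in a solvent rests on single points at the gas-phase geometries and is set against the gas phase; 0.5 kcal/mol or less counts as about the same. The calculation gives this step a barrier of 27.6 kcal/mol in the gas phase.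

B: For acetonitrile, the conductor-like model lowers the barrier by 0.4 kcal/mol; SMD lowers it by 0.3 kcal/mol: both count as about the same as in the gas phase.

A: For toluene, the conductor-like model lowers the barrier by 0.2 kcal/mol; SMD lowers it by 0.2 kcal/mol: both count as about the same as in the gas phase.

B: In the conductor-like model the barrier comes out about the same in acetonitrile and in toluene: 0.2 kcal/mol apart.

A: The charges are IAO charges. The labelled atoms are C4, C1, C6, O8, C9 and C7 as drawn, and at them C7-C4 forms, O8-C6 breaks, C9-O8 rises to a double bond, C6-C1 rises to a double bond, C7-C9 drops to a single bond and C1-C4 drops to a double bond.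

B: At the transition state the labelled atoms bear 0.20 e more charge, signs aside, than at the reactant end of the path.

A: Of every 100 steps computed alike whose labelled atoms bear over 0.10 e more charge, signs aside, at the transition state, acetonitrile in the conductor-like model lowers the barrier in 64, leaves it about the same in 20 and raises it in 16: this step is one of the 20 with about the same barrier; in SMD acetonitrile leaves this step's barrier about the same.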